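Notes to self on the methanol insertion step. On seeing the structures, the forecaster thought of an ylide carbon pushing into a carbon-hydrogen bond of the alcohol in a single cyclic event. The reaction as drawn is `[H]/[N:5]=[C:6](N)/[C:4](N)=[NH+:7]\[CH2-:8].O[CH3:3]>>N[C:6]([NH2:5])=[C:4](N)[NH:7][CH2:8][CH2:3]O`. For the names, partner A is `[H]/[N:5]=[C:6](N)/[C:4](N)=[NH+:7]\[CH2-:8]`, which bears C4, N5, C6, N7 and C8, and partner B is `[CH3:3]O`, which bears H3 and C3. Reading the drawing: C3-C8 forms, N5-H3 forms and C3-H3 breaks. The reacting atoms close a ring of seven atoms at the saddle point.

The forecaster reasoned that the negative carbon is steadied by the conjugated array next to it, so it should be only a moderate nucleophile. It reasoned that pulling a hydrogen off a saturated carbon and passing it round to the distant nitrogen would demand a well organised arrangement of the alcohol over the ylide. The hydroxyl group and the amino groups were expected to help only slightly, so the forecaster concluded that the barrier should be high. For the geometry, the forecaster argued that hydrogen transfer and carbon-carbon bond making would be coupled, with neither much advanced. The new carbon-carbon bond should therefore still be long, and the breaking carbon-hydrogen bond should be stretched but intact. Since each change was thought to be partly done, the forecaster judged that the saddle point would lie centrally between the two ends.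

Now the calculation, geometry before energy. The carbon-carbon contact in the optimised saddle point is C3-C8 at 2.42 Å at the transition state, against C3-C8 at 1.52 Å at the product end of the path. On that distance, the blind forecast of 2.15 Å for C3-C8 at the transition state is 0.27 Å shorter than the calculated value. The bond to hydrogen that has to go starts as C3-H3 at 1.10 Å at the reactant end of the path and stands as C3-H3 at 1.42 Å at the transition state. The forecast of 1.38 Å for C3-H3 is 0.04 Å shorter than the calculated value and counts as a hit. The receiving nitrogen has N5-H3 at 1.30 Å. The motion over the top has a single imaginary frequency of 1656i cm-1; within it, N5-H3 makes up 51% of the stretching of the three forming and breaking bonds in the imaginary mode and C3-H3 makes up 49% of the stretching of the three forming and breaking bonds in the imaginary mode, while C3-C8 makes up 0% of the stretching of the three forming and breaking bonds in the imaginary mode.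

How far has each bond come? A convention to fix for these notes: charges are IAO charges and bond orders are Wiberg bond orders in the IAO basis, at B3LYP-D3(BJ)/def2-SVP. By that count, C3-H3 has made 53% of its change in bond order at the transition state, N5-H3 has made 51% of its change in bond order and C3-C8 has made 22% of its change in bond order. Also worth keeping: on average the three forming and breaking bonds stand at 42% of their change in bond order. Regarding where the saddle point lies, the blind forecast that the transition state would be central holds: the saddle point is central.

What each molecule pays to reach this geometry comes next, and that needs the energy convention: unless something else is named, an energy here is an electronic energy at ωB97M-V/def2-TZVP on geometries from B3LYP-D3(BJ)/def2-SVP in the gas phase, and a barrier is counted from the complex of the two partners. In the split of the energy, the electronic distortion energy of partner B at B3LYP-D3(BJ)/def2-SVP in the gas phase, 30.1 kcal/mol, is larger than that of partner A, 22.2 kcal/mol. Set against these is an electronic interaction energy of -19.3 kcal/mol between the two distorted partners at the transition state at B3LYP-D3(BJ)/def2-SVP in the gas phase. Across the whole step the calculation finds a reaction energy of -39.7 kcal/mol in electronic energy between the minima at the two ends of the path at ωB97M-V/def2-TZVP//B3LYP-D3(BJ)/def2-SVP in the gas phase. For the height of the climb, with the saddle point and the minima on both sides kept as optimised at B3LYP-D3(BJ)/def2-SVP, the barrier in electronic energy above the complex of the two partners in the gas phase comes to 37.6 kcal/mol at B3LYP-D3(BJ)/def2-SVP, 38.8 kcal/mol at M06-2X/def2-TZVP and 39.2 kcal/mol at ωB97M-V/def2-TZVP. Against that last value, the blind forecast of 36.0 kcal/mol for the barrier in electronic energy above the complex of the two partners at ωB97M-V/def2-TZVP//B3LYP-D3(BJ)/def2-SVP in the gas phase lies 3.2 kcal/mol under the calculated value.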